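`[F-:4].C/C=C/[CH2:9][Br:6]`

Two bonds are at stake here: F4-C9 has to form and C9-Br6 has to break. The starting materials are the fluoride ion `[F-:4]` and the allylic bromide `C/C=C/[CH2:9][Br:6]`. C9 is a methylene carbon. On one side it carries the bromine Br6, on the other it is attached to a carbon-carbon double bond that ends in a methyl group. The products are the allylic fluoride `C/C=C/[CH2:9][F:4]` and the bromide ion `[Br-:6]`. As drawn, the double bond stands in the same place on both sides of the arrow and keeps its geometry, so the whole event happens at C9: one halogen arrives, the other goes, and the negative charge passes from F4 to Br6.

That leaves several things open for a chemist who wants to picture the event. Where do the atoms stand at the reactant end of the path, and where at the product end? Do the two bonds change together or one after the other? Where on the path does the transition state lie? And how high is the barrier?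

Two conventions are needed to follow the path. For the bonds, the bond orders are of Wiberg's kind, in the IAO basis and the charges are IAO charges. For the energies, unless something else is named, an energy here is an electronic energy at B3LYP-D3(BJ)/ma-def2-SVP (with p functions on hydrogen) in a conductor-like polarizable continuum model of acetonitrile, and a barrier is counted from the complex of the two partners; the geometries were optimised in that medium too.

Start at the reactant end and look at C9 and its two halogens, the distance to F4 on one side and to Br6 on the other. In the calculation, 4% into the stretch of the path in which the bonds change, the electronic energy at B3LYP-D3(BJ)/ma-def2-SVP (with p functions on hydrogen) in a conductor-like polarizable continuum model of acetonitrile stands at 3.4 kcal/mol above the complex of the two partners; F4-C9 is 2.72 Å long (bond order 0.03), C9-Br6 is 2.14 Å long (0.81).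

Next comes the question of sequence, which is a matter of how each bond order moves as the path is followed. As for that sequence, along the path C9-Br6 changes before F4-C9. Each bond has its own marker for this. On the bromine side, C9-Br6 reaches half of its change at 41% of the stretch of the path in which the bonds change. On the fluorine side, F4-C9 reaches half of its change at 66% of that stretch.

The top of the hill has its own position on the same scale: the transition state lies at 40% of that stretch.

Now go to the product end and look at the same three atoms again, with the same two distances and the same two bond orders in view. Computed there, 98% into the stretch of the path in which the bonds change, the electronic energy at B3LYP-D3(BJ)/ma-def2-SVP (with p functions on hydrogen) in a conductor-like polarizable continuum model of acetonitrile stands at 12.8 kcal/mol below the complex of the two partners; F4-C9 is 1.51 Å long (bond order 0.75), C9-Br6 is 3.05 Å long (0.04).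

What remains is the height of the hill between these two ends. The path itself shows a barrier of 7.5 kcal/mol in electronic energy above the complex of the two partners at B3LYP-D3(BJ)/ma-def2-SVP (with p functions on hydrogen) in a conductor-like polarizable continuum model of acetonitrile. A second energy evaluation on the same geometries yields a barrier of 8.8 kcal/mol in electronic energy above the complex of the two partners at ωB97M-V/def2-TZVP//B3LYP-D3(BJ)/ma-def2-SVP (with p functions on hydrogen) in a conductor-like polarizable continuum model of acetonitrile.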